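What does the barrier of `[H]/N=[CH:6]\[C:8](C)=[N:5]\C>>C[NH:5][C:8](C)=[C:6]=N` come to, and how far does it differ from one level of theory to another?

Start with the bonds. N5-H6 forms and C6-H6 breaks. In the same step C8-C6 rises to a double bond and C8-N5 drops to a single bond. C6 and N5 are both joined to C8, so H6 passes between two atoms that share a neighbour. The two methyl groups stay where they are, one on N5 and one on C8, and the other nitrogen keeps its hydrogen and its double bond to C6. At the saddle point the reacting atoms H6, C6, C8 and N5 form a ring of four atoms.

That saddle point and the minima on both sides of it were optimised at B3LYP-D3(BJ)/def2-SVP. Every other level you meet here is a single point on those geometries. Three questions are open, then. How high is the saddle point above the reactant? What energy lies between the two ends of the path? And how far do both numbers differ at another level?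

One convention for what comes next: unless something else is named, an energy here is an electronic energy at B3LYP-D3(BJ)/def2-SVP in the gas phase, and a barrier is counted from the minimum at the reactant end of the path. For the height of the saddle point, the calculation arrives at a barrier in electronic energy above the minimum at the reactant end of the path at B3LYP-D3(BJ)/def2-SVP in the gas phase that comes to 63.8 kcal/mol. The step as a whole carries a reaction energy of 15.1 kcal/mol in electronic energy between the minima at the two ends of the path at B3LYP-D3(BJ)/def2-SVP in the gas phase.

Now take the next level, B3LYP/def2-SVP, which leaves the dispersion term out. The saddle point now stands at a barrier in electronic energy above the minimum at the reactant end of the path at B3LYP/def2-SVP//B3LYP-D3(BJ)/def2-SVP in the gas phase that comes to 63.6 kcal/mol. For the whole step we get a reaction energy of 14.6 kcal/mol in electronic energy between the minima at the two ends of the path at B3LYP/def2-SVP//B3LYP-D3(BJ)/def2-SVP in the gas phase. What does the dispersion term itself do to the barrier? Here is its share: at B3LYP-D3(BJ)/def2-SVP, in electronic energy, the D3(BJ) dispersion term moves the barrier, counted from the minimum at the reactant end of the path, by 0.2 kcal/mol, which counts as about the same.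

One level remains, and it differs from the other two in functional and in basis set. Its single point on the saddle point and the minima yields a barrier in electronic energy above the minimum at the reactant end of the path at M06-2X/def2-TZVP//B3LYP-D3(BJ)/def2-SVP in the gas phase that comes to 65.7 kcal/mol. The whole step comes out with a reaction energy of 14.0 kcal/mol in electronic energy between the minima at the two ends of the path at M06-2X/def2-TZVP//B3LYP-D3(BJ)/def2-SVP in the gas phase. How far does that barrier stand from our starting number? Set against B3LYP-D3(BJ)/def2-SVP, M06-2X/def2-TZVP//B3LYP-D3(BJ)/def2-SVP raises the barrier, counted from the minimum at the reactant end of the path, by 1.9 kcal/mol, both in electronic energy in the gas phase.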